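Start with the ring in `CC(=O)OC[C:8]1=[C:5](Cl)[C:9](=[O:4])[C:10](=[O:6])[O:7]1`: five atoms, one of them the ring oxygen O7. C5 carries the chlorine. Its partner in the ring double bond, C8, carries a methylene side chain that ends in an acetate ester. Two carbonyl groups stand side by side, at C9 with O4 and at C10 with O6, and C10 is also bonded to O7. The step is drawn as `CC(=O)OC[C:8]1=[C:5](Cl)[C:9](=[O:4])[C:10](=[O:6])[O:7]1>>CC(=O)OC[C:8]([C:5](Cl)=[C:9]=[O:4])=[O:7].[C-:10]#[O+:6]`. The step drawn here, read from left to right, is a loss of carbon monoxide from a furan-2,3-dione to an alpha-oxoketene.

Reading the two sides against each other, O7-C10 and C10-C9 both break. C10 leaves with O6 as `[C-]#[O+]`, and `CC(=O)OC[C:8](=[O:7])[C:5](Cl)=[C:9]=[O:4]` stays behind. In the remaining chain, O7-C8 rises to a double bond, C9-C5 rises to a double bond, and C5-C8 drops to a single bond; in the departing carbon monoxide, C10-O6 rises to a triple bond.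

A synthetic chemist wants one number for a step like this, yet one saddle point can be quoted in several ways. How high is the pass? From which starting point is it counted? How far does the number move when the same geometries are scored by other methods? And where does the step end up, in energy, compared with where it began?

Every number needs its conditions stated. Here, energies are given in electronic energy at ωB97M-V/def2-TZVP//B3LYP-D3(BJ)/def2-SVP in the gas phase, unless something else is named, and a barrier is counted from the reactant at its lowest located minimum. The pass itself comes out as a barrier in electronic energy above the reactant at its lowest located minimum at ωB97M-V/def2-TZVP//B3LYP-D3(BJ)/def2-SVP in the gas phase that comes to 30.3 kcal/mol.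

The path also has a starting point of its own, the minimum at its reactant end. From there the calculation has a barrier in electronic energy above the minimum at the reactant end of the path at ωB97M-V/def2-TZVP//B3LYP-D3(BJ)/def2-SVP in the gas phase that comes to 30.3 kcal/mol.

Now keep the structures and swap the method. With the saddle point and the minima on both sides kept as optimised at B3LYP-D3(BJ)/def2-SVP, the barrier in electronic energy above the reactant at its lowest located minimum in the gas phase comes to 30.1 kcal/mol at B3LYP-D3(BJ)/def2-SVP, 29.9 kcal/mol at B3LYP/6-31G(d), 29.2 kcal/mol at B3LYP-D3(BJ)/6-31G(d), 35.4 kcal/mol at ωB97X-D/def2-SVP and 30.3 kcal/mol at ωB97M-V/def2-TZVP.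

Each swap can also be read against the method that made the geometries. For the first swap, in electronic energy in the gas phase, the change from B3LYP-D3(BJ)/def2-SVP to B3LYP/6-31G(d)//B3LYP-D3(BJ)/def2-SVP moves the barrier, counted from the reactant at its lowest located minimum, by 0.2 kcal/mol, which counts as about the same. For the second, in electronic energy in the gas phase, the change from B3LYP-D3(BJ)/def2-SVP to B3LYP-D3(BJ)/6-31G(d)//B3LYP-D3(BJ)/def2-SVP moves the barrier, counted from the reactant at its lowest located minimum, by 0.9 kcal/mol, which counts as about the same. For the third, in electronic energy in the gas phase, the change from B3LYP-D3(BJ)/def2-SVP to ωB97X-D/def2-SVP//B3LYP-D3(BJ)/def2-SVP raises the barrier, counted from the reactant at its lowest located minimum, by 5.3 kcal/mol.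

That leaves the far end of the path. The step has a reaction energy of 20.4 kcal/mol in electronic energy between the minima at the two ends of the path at B3LYP-D3(BJ)/def2-SVP in the gas phase. It also has a reaction energy of 15.3 kcal/mol in electronic energy between the minima at the two ends of the path at ωB97M-V/def2-TZVP//B3LYP-D3(BJ)/def2-SVP in the gas phase.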